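`O=[C:1]([N:5]=[N+:8]=[N-:6])[c:4]1ccccc1Cl>>[N:6]#[N:8].O=[C:1]=[N:5][c:4]1ccccc1Cl`

`N#Cc1cc[c:4]([C:1](=O)[N:5]=[N+:8]=[N-:6])cc1>>N#Cc1cc[c:4]([N:5]=[C:1]=O)cc1.[N:8]#[N:6]`

The pair shown is made of two reactions of a single class: from left to right as drawn, a Curtius rearrangement each time.

The 2-chlorophenyl member and the 4-cyanophenyl member share one reacting core. On the left-hand side of each stands a single molecule, an acyl azide: the ring carbon C4 is bonded to the carbonyl carbon C1, and C1 carries the azide chain through N5, with N5 joined to N8 and N8 to the terminal N6. On the right-hand side stand two molecules: molecular nitrogen, made of N8 and N6, and an aryl isocyanate, in which N5 lies between C4 and C1. The new bond is C4-N5, which forms. C4-C1 breaks, and N5-N8 breaks. C1-N5 rises to a double bond, and N8-N6 rises to a triple bond. The changed group is the substituent on the ring, and the ring is bonded to C1 on the left-hand side and to N5 on the right-hand side. In the 2-chlorophenyl member, a chlorine atom stands on the ring carbon next to C4 on both sides. In the 4-cyanophenyl member, a cyano group stands further off on both sides, on the ring carbon para to C4, three ring bonds away.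

Neither the kind of energy nor the level changes: each number is an electronic reaction energy at B3LYP-D3(BJ)/def2-SVP; a difference of 1.0 kcal/mol or less is too close to call; above that, the lower reaction energy is the more negative or less positive one; reactants and products keep their gas-phase structures, and the solvent model is applied to these in a single-point calculation; either member's reaction energy is a difference between the separate, relaxed molecules of the two sides: right-hand side less left-hand side.

In the gas phase the reaction energy of the 2-chlorophenyl member is -50.1 kcal/mol and that of the 4-cyanophenyl member -45.1 kcal/mol: the 2-chlorophenyl member is lower in reaction energy by 5.0 kcal/mol.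

For the reaction energy in a conductor-like polarizable continuum model of toluene the calculation returns -49.2 kcal/mol for the 2-chlorophenyl member and -45.0 kcal/mol for the 4-cyanophenyl member, so that the 2-chlorophenyl member lies 4.2 kcal/mol lower.

On paper, the 4-cyanophenyl member's reaction forwards and the 2-chlorophenyl member's backwards add up to an exchange, whose energy is the 4-cyanophenyl member's reaction energy less the 2-chlorophenyl member's.

From the gas phase to the conductor-like model of toluene, +0.9 kcal/mol is the shift of the 2-chlorophenyl member's reaction energy and +0.1 kcal/mol that of the 4-cyanophenyl member's; that takes the difference from +5.0 kcal/mol to +4.2 kcal/mol: a change of 0.8 kcal/mol.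

Within the class (297 counted pairs from 203 reactions), signs aside, the median is 0.3 kcal/mol for a reaction energy's shift and 0.2 kcal/mol for a difference's change, and 0.5 kcal/mol bounds the change in eight pairs out of ten; 148 pairs can be ranked in the gas phase, and in the conductor-like model of toluene the ranking is unchanged in 139, reversed in none and lost, as too close, in 9; that count includes this pair.

If a further pair from the class is to be judged, carry the difference in the gas phase over unchanged; eight times out of ten the difference in the conductor-like model of toluene lies within 0.5 kcal/mol of that; in 139 of the 148 ranked pairs the lower member stays the same; one reaction energy alone shifts by 0.3 kcal/mol in the median, more than the 0.2 kcal/mol of a difference but short of double; whether the continuum model is right in itself, these counts do not say.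

This pair's own difference changes by 0.8 kcal/mol between the two settings, outside the rule's 0.5 kcal/mol; in the gas phase as in the conductor-like model of toluene, the lower reaction energy belongs to the 2-chlorophenyl member.

How often such an estimate holds was counted on some computed cases of the class; for further cases it may hold less often.

With the geometries unchanged, a better level, ωB97M-V/def2-TZVP, gives gas-phase reaction energies of -59.1 kcal/mol for the 2-chlorophenyl member and -54.0 kcal/mol for the 4-cyanophenyl member.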